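What happens to the hydrogen on boron in this adduct, and how high is the barrier for that step?

Let us begin with the drawing: `CC(C)(C)C[CH:1]=[O+:4][BH3-:7]>>CC(C)(C)C[CH2:1][O:4][BH2:7]`. The reacting carbon, C1, carries one hydrogen and a methylene group, and that methylene group in turn holds a tert-butyl group. The carbonyl partner in the adduct is therefore an aldehyde. C1 is drawn with a double bond to O4, and O4 bears a formal positive charge. O4 has one further neighbour, the boron B7, which bears a formal negative charge. B7 carries three hydrogens and nothing else, and the one among them that moves, which we call H7, is the hydrogen to watch.

The step drawn here, read from left to right, is a hydride shift from boron to carbon in the Lewis adduct of a borane and a carbonyl compound.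

Let us follow the atoms. The whole change takes place within this one molecule, and the path from B7 to C1 runs through O4. The B7-H7 bond breaks, and in the same step the H7-C1 bond forms. The C1-O4 bond drops to a single bond. B7-O4 is drawn as a single bond on both sides of the reaction. The tert-butyl group and the methylene group next to C1 are drawn the same on both sides as well. The product is a neutral molecule with both formal charges gone. Its new H7-C1 bond gives C1 two hydrogens, O4 stands between C1 and B7 with a single bond to each, and B7 now bears two hydrogens.

Both barriers are electronic energies in the gas phase, counted from the reactant at its lowest located minimum, on geometries from B3LYP-D3(BJ)/def2-SVP. 14.5 kcal/mol at M06-2X/def2-TZVP, 14.4 kcal/mol at ωB97M-V/def2-TZVP: this step's barrier moves by -0.1 kcal/mol between the two. The class's own record, 120 steps computed alike: a median move of 0.0 kcal/mol, eight of ten from -0.3 kcal/mol to +0.4 kcal/mol: this step lies inside that span. Between M06-2X/def2-TZVP and ωB97M-V/def2-TZVP the class's median move is small, 0.0 kcal/mol: on a next step of this class computed alike it is the allowance that counts: 0.4 kcal/mol around the barrier at M06-2X/def2-TZVP with the median added, as in eight of ten or more of these steps. For this step too the sum came within the allowance: 14.5 kcal/mol, 0.1 kcal/mol from its barrier at ωB97M-V/def2-TZVP; with nothing added the two barriers lie 0.1 kcal/mol apart; this step is one of the 120 steps counted.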